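The reactant `C=[C:5]1[O:1][C:4](=O)[C@@:9]1(C)C(=O)C(F)(F)F` is a four-membered ring of C5, O1, C4 and C9. C5 carries a methylene end outside the ring, and C4 carries a carbonyl oxygen. O1 links these two carbons. C9 is the fourth ring atom, bonded to both C4 and C5, and it bears a methyl group and a trifluoroacetyl group.

What does the step do to this ring? It is drawn as `C=[C:5]1[O:1][C:4](=O)[C@@:9]1(C)C(=O)C(F)(F)F>>C=[C:5]=[O:1].C[C:9](C(=O)C(F)(F)F)=[C:4]=O`.

As drawn, from left to right, this step is a [2+2] cycloreversion of a 4-alkylidene beta-lactone to two ketenes.

Two ring bonds break, C9-C5 and C4-O1. C9-C4 rises to a double bond, and so does O1-C5. One fragment, `C=[C:5]=[O:1]`, holds the methylene end with C5 and O1. The other, `C[C:9](=[C:4]=O)C(=O)C(F)(F)F`, holds C9 and C4 with the methyl and trifluoroacetyl groups still on C9.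

What should the structures alone lead one to anticipate? From them one would expect the products to lie above the reactant. The forecaster reasoned that two strong single bonds would be traded for the weaker second bonds of two ketenes. It reasoned that opening the ring and conjugating the trifluoroacetyl group with the new ketene should pull the products back down somewhat. The forecaster thought that bond breaking would dominate the transition state. It expected the trifluoroacetyl group to ease the climb by stabilising the growing ketene, and it expected the quaternary C9 to weaken the C9-C5 bond.

How high is the climb? What follows is electronic energy at ωB97M-V/def2-TZVP on geometries from B3LYP-D3(BJ)/def2-SVP in the gas phase wherever nothing else is named, with each barrier counted from the reactant at its lowest located minimum. The saddle point stands at a 49.0 kcal/mol barrier in electronic energy above the reactant at its lowest located minimum at ωB97M-V/def2-TZVP//B3LYP-D3(BJ)/def2-SVP in the gas phase.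

The blind forecast of 34.0 kcal/mol for the barrier in electronic energy above the reactant at its lowest located minimum at ωB97M-V/def2-TZVP//B3LYP-D3(BJ)/def2-SVP in the gas phase came out 15.0 kcal/mol too low.

What do other methods make of the same geometries? The barrier in electronic energy above the reactant at its lowest located minimum in the gas phase, always with the saddle point and the minima on both sides as optimised at B3LYP-D3(BJ)/def2-SVP, comes to 46.1 kcal/mol at B3LYP-D3(BJ)/def2-SVP, 48.6 kcal/mol at M06-2X/def2-TZVP, 50.9 kcal/mol at PBE0-D3(BJ)/def2-SVP, 47.9 kcal/mol at PBE0-D3(BJ)/def2-TZVP and 49.0 kcal/mol at ωB97M-V/def2-TZVP. Three of these can be set against the level of the geometries. To begin with, going from B3LYP-D3(BJ)/def2-SVP to M06-2X/def2-TZVP//B3LYP-D3(BJ)/def2-SVP, in electronic energy in the gas phase, raises the barrier, counted from the reactant at its lowest located minimum, by 2.5 kcal/mol. Next, going from B3LYP-D3(BJ)/def2-SVP to PBE0-D3(BJ)/def2-SVP//B3LYP-D3(BJ)/def2-SVP, in electronic energy in the gas phase, raises the barrier, counted from the reactant at its lowest located minimum, by 4.8 kcal/mol. And with the third, going from B3LYP-D3(BJ)/def2-SVP to PBE0-D3(BJ)/def2-TZVP//B3LYP-D3(BJ)/def2-SVP, in electronic energy in the gas phase, raises the barrier, counted from the reactant at its lowest located minimum, by 1.8 kcal/mol.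

Does a surrounding medium move the barrier? For the first solvent, going from the gas phase to a conductor-like polarizable continuum model of acetonitrile at B3LYP-D3(BJ)/def2-SVP, in electronic energy, lowers the barrier, counted from the reactant at its lowest located minimum, by 2.4 kcal/mol, and going from the gas phase to the SMD (solvation model based on density) continuum model of acetonitrile at B3LYP-D3(BJ)/def2-SVP, in electronic energy, lowers the barrier, counted from the reactant at its lowest located minimum, by 2.1 kcal/mol. For the second, going from the gas phase to a conductor-like polarizable continuum model of toluene at B3LYP-D3(BJ)/def2-SVP, in electronic energy, lowers the barrier, counted from the reactant at its lowest located minimum, by 1.3 kcal/mol, and going from the gas phase to the SMD (solvation model based on density) continuum model of toluene at B3LYP-D3(BJ)/def2-SVP, in electronic energy, moves the barrier, counted from the reactant at its lowest located minimum, by 0.7 kcal/mol, which counts as about the same.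

Where does the step lead? The path closes with a reaction energy in electronic energy between the minima at the two ends of the path at ωB97M-V/def2-TZVP//B3LYP-D3(BJ)/def2-SVP in the gas phase that comes to 13.8 kcal/mol. The geometry's own level gives a reaction energy in electronic energy between the minima at the two ends of the path at B3LYP-D3(BJ)/def2-SVP in the gas phase that comes to 11.0 kcal/mol. The separated products show a reaction energy in electronic energy between the separate, relaxed molecules of the two sides at ωB97M-V/def2-TZVP//B3LYP-D3(BJ)/def2-SVP in the gas phase that comes to 17.9 kcal/mol.

The blind forecast of 19.0 kcal/mol for the reaction energy in electronic energy between the separate, relaxed molecules of the two sides at ωB97M-V/def2-TZVP//B3LYP-D3(BJ)/def2-SVP in the gas phase came out 1.1 kcal/mol too high, which counts as a hit.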